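Let us begin with what is on the board: `N[CH:7]([C:3](=O)[N:9]=[CH2:4])[CH3:2]>>N[CH:7]=[CH2:2].O=[C:3]=[N:9][CH3:4]`. On the left, C7 carries an amino group, a methyl group and the carbonyl carbon C3. The methyl carbon is C2, and H2 is one of its three hydrogens. C3 keeps its oxygen and is joined to N9, and N9 is doubly bonded to the methylene end C4. So the amino group stands on one end of the carbon-carbon bond that we care about, and the carbonyl oxygen stands on the other.

Now we read across the arrow. C4-H2 forms, while C2-H2 and C7-C3 break. C7-C2 rises to a double bond and C3-N9 rises to a double bond, and C4-N9 drops to a single bond. If we trace H2, C2, C7, C3, N9 and C4 and come back to H2, we have the ring of six atoms that the transition state contains.

Before any number, let us hear what a forecaster would say from the structures alone. The forecaster pictured a retro-ene fragmentation. The forecaster reasoned that the amino group on C7 would feed electron density into the forming double bond and lower the cost of breaking C7-C3. The forecaster argued that an electron-poor C4 would be a willing hydrogen acceptor. The forecaster thought that the stable isocyanate being formed should bring the barrier below that of an unactivated case. The forecaster judged that a hydrogen shift coupled to carbon-carbon scission would never be cheap.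

On the sequence of events, the forecaster reasoned that hydrogen transfer would be the most advanced component at the transition state. It thought the amino group would narrow that gap but not reverse it. It concluded that C2-H2 would change before C7-C3. The forecaster argued that the cost of the scission and the gain from the isocyanate would partly cancel, and that the transition state should sit near the middle of the path. It concluded that the path would run in one stage through one saddle point, with no intermediate.

Now we walk the path from the reactant end. Unless something else is named, an energy here is an electronic energy at B3LYP-D3(BJ)/def2-SVP in the gas phase, and a barrier is counted from the minimum at the reactant end of the path. The bond orders are of Wiberg's kind, in the IAO basis and the charges are IAO charges. We keep our eyes on three bonds: C4-H2, C2-H2 and C7-C3. 25% into the stretch of the path in which the bonds change, the electronic energy at B3LYP-D3(BJ)/def2-SVP in the gas phase stands at 27.5 kcal/mol above the minimum at the reactant end of the path; C4-H2 is 1.75 Å long (bond order 0.10), C2-H2 is 1.12 Å long (0.85), C7-C3 is 1.75 Å long (0.76).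

Where does the transition state lie on this stretch? The transition state lies at 54% of the stretch of the path in which the bonds change. The blind forecast that the transition state would be central holds: judged by how far the bond changes have come, the transition state is central.

How high is the saddle point above the reactant end? The calculation gives a 41.2 kcal/mol barrier in electronic energy above the minimum at the reactant end of the path at B3LYP-D3(BJ)/def2-SVP in the gas phase. Right beside it stands a 51.1 kcal/mol barrier in electronic energy above the minimum at the reactant end of the path at ωB97M-V/def2-TZVP//B3LYP-D3(BJ)/def2-SVP in the gas phase. The blind forecast of 40.0 kcal/mol for the barrier in electronic energy above the minimum at the reactant end of the path at B3LYP-D3(BJ)/def2-SVP in the gas phase came out 1.2 kcal/mol too low, which counts as a hit.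

The next question on the board: do the bonds change together or one after the other? We put the three marks on our sketch of the path. C4-H2 reaches half of its change at 55% of the stretch of the path in which the bonds change; C2-H2 reaches half of its change at 54% of that stretch; C7-C3 reaches half of its change at 51% of that stretch. The sequence: the blind forecast that C2-H2 would change before C7-C3 along the path stays open: the calculation does not settle it. On the shape of the path, the forecast that the path would run in one stage holds: along the path the bonds change in one stage.

Now we step over the saddle point and look at the same three bonds on the far side. 77% into the stretch of the path in which the bonds change, the electronic energy at B3LYP-D3(BJ)/def2-SVP in the gas phase stands at 28.1 kcal/mol above the minimum at the reactant end of the path; C4-H2 is 1.12 Å long (bond order 0.82), C2-H2 is 1.69 Å long (0.12), C7-C3 is 2.19 Å long (0.15). The point at 77% of that stretch is not the path's end: its energy stands 30.5 kcal/mol above the minimum at the product end of the path. For the step we have a reaction energy in electronic energy between the minima at the two ends of the path at B3LYP-D3(BJ)/def2-SVP in the gas phase that comes to -2.4 kcal/mol. On the same geometries ωB97M-V/def2-TZVP, the better guide to the direction here, gives this step a reaction energy of +2.8 kcal/mol. In electronic energy the step is therefore uphill, not downhill.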